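Draw the two partners side by side. The diene `[CH2:5]=[CH:8][C:7](=[CH2:4])Br` carries a bromine on C7, with the methylene end C4 next to it and the other methylene end C5 sitting on C8. The trifluoromethyl member pairs it with `O=C/[CH:9]=[CH:1]/C(F)(F)F`, the chloro member with `O=C/[CH:9]=[CH:1]/Cl`. Both of these have an aldehyde group on C9 and a double bond between C9 and C1. The one change is the group on C1: a trifluoromethyl group in one member, a chlorine atom in the other. Two bonds form, C5-C9 and C4-C1, and in both members the reacting atoms make a ring of six atoms at an exo transition state, with the aldehyde carbonyl group s-cis to the double bond between C9 and C1. The changed group therefore stands directly on an atom that gains a bond.

The forecaster reasoned that the whole difference would sit on C1, with the aldehyde group identical. It argued that the trifluoromethyl group would withdraw density purely through the bonds, with no lone pair to push back into the alkene. The forecaster thought this would lower the empty orbital of the enal further than chlorine would. Chlorine was thought to withdraw density too but to give part of it back by donating a lone pair into the double bond. The trifluoromethyl enal should then be the faster partner on orbital grounds. The forecaster judged that the size of the trifluoromethyl group on C1 would eat part of that advantage. It concluded that the electronic gain would outweigh that cost only modestly, leaving the trifluoromethyl member with the lower barrier.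

The level is ωB97M-V/def2-TZVP//B3LYP-D3(BJ)/def2-SVP in the gas phase and the energies are given in electronic energy, unless something else is named; a barrier is counted from the separated molecules. The blind forecast that the trifluoromethyl member would have the lower barrier holds: the barrier in electronic energy above the separated molecules at ωB97M-V/def2-TZVP//B3LYP-D3(BJ)/def2-SVP in the gas phase for the chloro member, 18.6 kcal/mol, is higher than that for the trifluoromethyl member, 14.8 kcal/mol. On the size of the gap, the blind forecast of 1.5 kcal/mol for the gap by which the trifluoromethyl member would lie below the other, both barriers taken in electronic energy above the separated molecules at ωB97M-V/def2-TZVP//B3LYP-D3(BJ)/def2-SVP in the gas phase, came out 2.3 kcal/mol too small. Put as one difference between the members, the barrier in electronic energy above the separated molecules at ωB97M-V/def2-TZVP//B3LYP-D3(BJ)/def2-SVP in the gas phase of the chloro member lies 3.8 kcal/mol above that of the trifluoromethyl member.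

The varied group sits on C1, and C4-C1 is the new bond at that carbon. The calculation sets the two members side by side there: C4-C1 at the transition state of the trifluoromethyl member, 2.10 Å, is longer than that bond at the transition state of the chloro member, 2.06 Å. The other new bond comes next, along with how far each bond has travelled. Bond orders are Wiberg bond orders in the IAO basis, at B3LYP-D3(BJ)/def2-SVP. On that footing, the two members are about the same in the C5-C9 distance, the share of its change in bond order that C5-C9 has made and the share of its change in bond order that C4-C1 has made, all at the transition state.

Each member can then be read by itself. At the transition state of the trifluoromethyl member, C4-C1 is further along than C5-C9, and C5-C9 at the transition state of the trifluoromethyl member, 2.55 Å, is longer than C4-C1, 2.10 Å. At the transition state of the chloro member, C5-C9 is less advanced than C4-C1, and C5-C9 at the transition state of the chloro member, 2.53 Å, is longer than C4-C1, 2.06 Å. As for the place on the path, the transition state is early in both members.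

At the end of the step, the reaction energy in electronic energy between the separate, relaxed molecules of the two sides at ωB97M-V/def2-TZVP//B3LYP-D3(BJ)/def2-SVP in the gas phase for the trifluoromethyl member, -50.7 kcal/mol, is lower than that for the chloro member, -48.4 kcal/mol. The geometry step supplies one more pair of barriers: the barrier in electronic energy above the separated molecules at B3LYP-D3(BJ)/def2-SVP in the gas phase for the trifluoromethyl member, 6.7 kcal/mol, is lower than that for the chloro member, 11.1 kcal/mol.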